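`c1ccc([C:8]#[N+:2][N-:9][C:6](c2ccoc2)=[CH2:1])cc1`

Read off the drawing, the reactant carries a phenyl group on the carbon C8 of its nitrile imine unit and a furyl group on the vinyl carbon C6, while the other vinyl carbon, C1, is a methylene end with two hydrogens and no substituent. The reaction as drawn is `c1ccc([C:8]#[N+:2][N-:9][C:6](c2ccoc2)=[CH2:1])cc1>>c1ccc([C:8]2=[N:2][N:9]=[C:6](c3ccoc3)[CH2:1]2)cc1`. As drawn, from left to right, this step is a 1,5-electrocyclisation of an N-vinyl nitrile imine. The reacting part of the reactant is an open chain of five atoms in the sequence C8, N2, N9, C6, C1. C8-N2 is drawn as a carbon-nitrogen triple bond and C6-C1 as a carbon-carbon double bond. N2 bears a formal positive charge and N9 a formal negative charge, so the molecule as a whole is neutral. The product holds a new five-membered ring of three carbons and two adjacent nitrogens, and none of its atoms bears a formal charge. C8-C1 is the one new bond, a carbon-carbon single bond joining the two ends of the chain and closing that ring. No atom pair bonded in the reactant comes apart in the product, so what is lost on the product side is the triple bond and the carbon-carbon double bond. C8-N2 stands as a double bond in the product, C6-C1 drops to a single bond, and N9-C6 rises to a double bond. C1 is the one ring atom that bears hydrogens. Throughout this class one molecule becomes another; each reaction energy is the difference between the reactant and the product, each at its lowest located minimum: what the product side has, less what the reactant side has; a single level serves throughout, B3LYP-D3(BJ)/def2-SVP in the gas phase, for geometries and harmonic frequencies too; each species counts as an ideal gas at 1 atm, 298.15 K. This step's reaction energy is -41.3 kcal/mol in electronic energy and -37.4 kcal/mol in free energy: a correction of +3.9 kcal/mol. Zero-point energy and thermal enthalpy give +0.8 kcal/mol of the correction, the entropy term +3.1 kcal/mol. Leaving the class aside and counting all 14,077 computed steps in which one molecule becomes another, none larger than 26 non-hydrogen atoms, around a median of 0.0 kcal/mol, four in five of the corrections lie from -1.7 kcal/mol to +2.8 kcal/mol; for any such step of a class not counted here the electronic reaction energy stands as the estimate; margin 2.8 kcal/mol. In this one class 133 steps are counted: median correction +3.5 kcal/mol, four fifths of them between +2.4 kcal/mol and +4.0 kcal/mol; the step told here stands inside that range. For a further step of the class: add 3.5 kcal/mol to its electronic reaction energy to obtain the one in free energy; margin 1.1 kcal/mol, as far as that range reaches from the median; the margins told here describe the correction's spread, not the reaction energy's accuracy. On this step the coarser rule adds nothing: -41.3 kcal/mol against -37.4 kcal/mol computed, 3.9 kcal/mol apart, outside the coarser rule's margin of 2.8 kcal/mol. With the class known, -41.3 kcal/mol plus 3.5 kcal/mol comes to -37.8 kcal/mol, which leaves 0.4 kcal/mol to the computed -37.4 kcal/mol, inside the class's margin of 1.1 kcal/mol; the nearer estimate is the class's. B3LYP-D3(BJ)/def2-SVP puts this step's electronic reaction energy too high: on the same geometries ωB97M-V/def2-TZVP gives -52.0 kcal/mol.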